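At the reactant end of the path, before any bond has started to change, every atom of the step sits in one bicyclic molecule. The reaction as drawn is `CC(=O)OC[C@H]1[C@H](C)[C@@H:9]2[CH:7]=[N:2][C@@:6]1(C)[N:1]=[N:3]2>>CC(=O)OC[C@H]1[C@H](C)[CH:9]=[CH:7][N:2]=[C:6]1C.[N:3]#[N:1]`. As drawn, from left to right, this step is a retro-Diels-Alder loss of dinitrogen from the bicyclic adduct of an azine and an alkene.

C6 and C9 are the two bridgehead carbons of the reactant, and three bridges of two atoms each run between them. One bridge consists of N1 and N3, joined to each other by a double bond, with N1 attached to C6 and N3 attached to C9. Another consists of N2 and C7, also joined by a double bond, with N2 attached to C6 and C7 attached to C9. The remaining bridge is made of two saturated carbons, one attached to C6 and the other to C9. Any two bridges, closed through C6 and C9, make a six-membered ring, so the frame holds three six-membered rings.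

C6 bears a methyl group, C9 bears a hydrogen atom, and C7 bears a hydrogen atom as well. The saturated carbon next to C6 carries an acetoxymethyl group, an acetate ester held on a methylene, and the saturated carbon next to C9 carries a methyl group. Each of these two saturated carbons also has one hydrogen atom. N1, N2 and N3 bear no substituent. C6, C9 and the two saturated carbons are all drawn as stereocentres.

Two bonds break in this step: C6-N1 and N3-C9. Both tie the nitrogen bridge to the frame, so N1 and N3 leave as one unit, the dinitrogen molecule, and N1-N3 rises to a triple bond. In the remaining frame, C6-N2 rises to a double bond, C9-C7 rises to a double bond, and C7-N2 drops to a single bond. What stays behind is one six-membered ring of C6, N2, C7, C9 and the two saturated carbons, in which the single bond C7-N2 links the two double bonds. The methyl group on C6 and the hydrogen atoms on C7 and C9 stay in place. The two saturated carbons remain stereocentres in the product, and the ester group stays attached through its methylene to the carbon next to C6.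

A bond's progress is the share made of its change in Wiberg bond order from end to end of the path; the energies, electronic, in the gas phase, at B3LYP-D3(BJ)/def2-SVP, count from the minimum at the reactant end of the path. 7.3 kcal/mol is the barrier, -32.0 kcal/mol the reaction energy. At the saddle point C6-N1 measures 1.83 Å (bond order 0.56) and N3-C9 measures 1.83 Å (bond order 0.58). There the two breaking bonds have come 39% of their way on the mean; in its class, 376 steps computed alike, the median is 39% and eight of ten lie between 36% and 42%: this step lies inside that span. These steps split at their median reaction energy, -35.3 kcal/mol: the more downhill half has its saddle points at a median of 38%, the other half at 39%: within a point of each other: in this class the two halves do not part; this step is of the less downhill half. Its class beside two others computed alike, in the order of their median reaction energies; each gives that median and the median of how far the bonds have come at the saddle points: this step's class, 376 steps: -35.3 kcal/mol, 39%; an uncatalysed four-centre hydrosilylation of an imine, 48 steps: -28.6 kcal/mol, 46%; a loss of carbon dioxide from a 4-alkylidene beta-lactone to an allene, 60 steps: -3.3 kcal/mol, 61%. In this step's class the bonds have come within 3 points of the class's median in eight of ten or more of the steps: so much to allow for on a next step of the class.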